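The trifluoromethyl member: `O=[c:7]1[o:4][n:8][c:6](-[c:3]2ccc(C(F)(F)F)o2)[o:9]1>>O=[C:7]=[O:4].FC(F)(F)c1cc[c:3]([N:8]=[C:6]=[O:9])o1`. The methyl member: `Cc1cc[c:3](-[c:6]2[n:8][o:4][c:7](=O)[o:9]2)o1>>Cc1cc[c:3]([N:8]=[C:6]=[O:9])o1.O=[C:7]=[O:4]`. As drawn, from left to right, either reaction is a loss of carbon dioxide from a dioxazolone to an isocyanate (the Lossen type).

Same in both members: a five-membered dioxazolone ring, tied by a single bond to a five-membered furan ring. Going round the dioxazolone: C7, O4, N8, C6, O9, and back to C7. C7 also carries a carbonyl oxygen outside the ring. C6 holds the furan carbon C3. The bond changes are the same in both members, labels included. C3-N8 forms, which puts the furan carbon on nitrogen. C3-C6 breaks, N8-O4 breaks and C7-O9 breaks, and with that the dioxazolone ring is gone. O4-C7 rises to a double bond, and C6-O9 rises to a double bond.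

The one change is on the furan ring: the trifluoromethyl member has a trifluoromethyl group where the methyl member has a methyl group. That group sits on the furan carbon on the other side of the furan oxygen from C3. So it stands on no reacting atom and next to none; the furan oxygen lies between its ring carbon and C3.

Each member gives two products: carbon dioxide, from C7, O4 and the carbonyl oxygen, and a furan carrying on C3 an isocyanate group built from N8, C6 and O9, with the changed group still in its place.

The two barriers have the same kind of zero: the reactant at its lowest located minimum; every barrier below is computed at B3LYP-D3(BJ)/def2-SVP in the gas phase; which barrier is the lower is said only for gaps over 1.0 kcal/mol; both kinds of energy rest on the geometries computed at B3LYP-D3(BJ)/def2-SVP, and the harmonic frequencies are computed there too; a free energy here means 298.15 K and an ideal gas at 1 atm for every molecule. In electronic energy one finds a barrier of 40.8 kcal/mol for the trifluoromethyl member and of 39.6 kcal/mol for the methyl member; between the two lies a gap of 1.2 kcal/mol, the methyl member being the lower. In free energy, the trifluoromethyl member has a barrier of 36.7 kcal/mol and the methyl member one of 35.8 kcal/mol: the two lie 0.9 kcal/mol apart, too close to call. The trifluoromethyl member's barrier moves by -4.1 kcal/mol from electronic energy to free energy, the methyl member's by -3.8 kcal/mol; the gap between the two, counted as the methyl member's barrier less the trifluoromethyl member's, changes from -1.2 kcal/mol to -0.9 kcal/mol, by 0.3 kcal/mol. Among 269 counted pairs that 190 reactions of the class form, a gap moves by 0.2 kcal/mol in the median where a barrier moves by 4.3 kcal/mol (sizes alone), and by 0.5 kcal/mol or less in eight pairs of ten; where the gap is called in electronic energy, in 63 pairs, the order holds in free energy in 36, turns in none and is too close to call in 27; the class's count takes in this pair too. When a further pair of the class is taken up, what the gap is in electronic energy serves as the estimate in free energy, and eight of ten stay within 0.5 kcal/mol of that; against a gap's 0.2 kcal/mol, a barrier's own median move is 4.3 kcal/mol: twice as much or more; how true the harmonic treatment is lies outside these numbers. Worked on this pair: a move of 0.3 kcal/mol, within the allowance of 0.5 kcal/mol; and the order that is called in electronic energy cannot be called in free energy.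

How often such an estimate holds was counted on some computed cases of the class; for further cases it may hold less often.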